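Which bonds have to be made and broken in `FC(F)[C:7]#[N+:4][N-:9]c1ccccc1.C1C[C:6](=[O:2])C1>>FC(F)[C:7]1=[N:4][N:9](c2ccccc2)[C:6]2(CCC2)[O:2]1`, and what sits at each reacting atom?

The step drawn here, read from left to right, is a 1,3-dipolar cycloaddition of a nitrile imine to a carbonyl group.

Two bonds have to be made: C7-O2 and N9-C6. None breaks outright. Two bonds of the starting molecules change as drawn instead: C7-N4 goes from a triple to a double bond, and O2-C6 drops to a single bond.

Take the molecules in turn. The nitrile imine `FC(F)[C:7]#[N+:4][N-:9]c1ccccc1` has a chain of three reacting atoms: C7, N4 and N9. C7 carries the difluoromethyl group, whose carbon holds two fluorines and one hydrogen. N4, in the middle, is drawn with the positive formal charge. N9 is drawn with the negative formal charge and carries the phenyl ring. The other molecule, `[O:2]=[C:6]1CCC1`, is cyclobutanone: a ring of four carbons, with C6 as the carbonyl carbon and O2 as its oxygen.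

The product `FC(F)[C:7]1=[N:4][N:9](c2ccccc2)[C:6]2(CCC2)[O:2]1` contains a new ring of five atoms, running O2, C7, N4, N9, C6 and back to O2. Neither formal charge remains in it. C6 now belongs to both the new ring and the four-membered ring, which makes it a spiro centre, and it carries O2 and N9 as well as its two ring carbons. N9 now has three neighbours: N4, C6 and the phenyl ring.

Barriers are heights above the separated molecules; the structures are the gas-phase ones throughout, and a solvent model is laid on them in single-point calculations; one level serves throughout, B3LYP-D3(BJ)/def2-SVP, and the energies are electronic. The barrier of this step is 4.7 kcal/mol in the gas phase, 7.1 kcal/mol in a conductor-like polarizable continuum model of toluene: the change of medium shifts the barrier by +2.4 kcal/mol. Looking at all 54 counted steps of this class, this change of medium moves the barrier by +1.6 kcal/mol in the median; +1.0 kcal/mol to +2.1 kcal/mol covers eight of ten steps; this step, itself counted, lies above that span. Should a further step of the class come up, the class's rule gives that step's barrier in the conductor-like model of toluene as the one in the gas phase plus 1.6 kcal/mol, plus or minus 0.6 kcal/mol (so far does the span reach from its median); no error of a continuum model is in that margin, only the spread of the shift. This step's barrier by the rule is 4.7 kcal/mol plus 1.6 kcal/mol, which is 6.3 kcal/mol; the calculation in the conductor-like model of toluene gives 7.1 kcal/mol; the gap, 0.8 kcal/mol, lies outside the margin; had nothing been added, 2.4 kcal/mol would lie between the two.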